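I need the bonds to make and break, by atom label, so I write the step down: `C[C-:2]([CH:3]=[CH2:4])[N+:6]#[C:1]c1ccncc1>>C[C:2]1=[CH:3][CH2:4][C:1](c2ccncc2)=[N:6]1`. C1-C4 forms and closes the ring. Nothing breaks as drawn. C2-C3 rises to a double bond. C3-C4 drops to a single bond. C1-N6 is triple on the left and double on the right. On the left, C2 carries the negative charge and N6 the positive one. The product as drawn has no formal charges. C1 bears the pyridyl group, C2 bears the methyl group, and C4 is the methylene end of the vinyl group.

As drawn, from left to right, this step is a 1,5-electrocyclisation of a C-vinyl nitrile ylide.

Now the questions. How high is the barrier of this step? What becomes of that number when the kind of energy changes? And what becomes of it when the level changes? I take one saddle point and keep it throughout.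

I need a convention before I quote anything: unless the sentence names something else, read every energy as electronic energy at ωB97M-V/def2-TZVP on geometries from B3LYP-D3(BJ)/def2-SVP in the gas phase and every barrier as measured from the reactant at its lowest located minimum.

I start from the bare electronic energy, and the step faces a barrier of 9.4 kcal/mol above the reactant at its lowest located minimum, in electronic energy at ωB97M-V/def2-TZVP//B3LYP-D3(BJ)/def2-SVP in the gas phase. Next I bring in zero-point energy, and the saddle point sits at a barrier of 8.8 kcal/mol above the reactant at its lowest located minimum, in electronic energy with zero-point energy at ωB97M-V/def2-TZVP//B3LYP-D3(BJ)/def2-SVP in the gas phase. Enthalpy is my next stop, with a barrier of 8.2 kcal/mol above the reactant at its lowest located minimum, in enthalpy at ωB97M-V/def2-TZVP//B3LYP-D3(BJ)/def2-SVP in the gas phase. The harmonic free energy comes to a barrier of 10.2 kcal/mol above the reactant at its lowest located minimum, in free energy (harmonic, 1 atm) at ωB97M-V/def2-TZVP//B3LYP-D3(BJ)/def2-SVP in the gas phase. With the low modes treated apart, I have a barrier of 9.7 kcal/mol above the reactant at its lowest located minimum, in free energy (low modes after Grimme, 1 atm) at ωB97M-V/def2-TZVP//B3LYP-D3(BJ)/def2-SVP in the gas phase.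

One choice remains, the standard state. A standard state is the reference concentration of a dissolved species at which its free energy is quoted. On that footing the harmonic treatment comes to a barrier of 10.2 kcal/mol above the reactant at its lowest located minimum, in free energy (harmonic, 1 M) at ωB97M-V/def2-TZVP//B3LYP-D3(BJ)/def2-SVP in the gas phase. The low-mode treatment comes to a barrier of 9.7 kcal/mol above the reactant at its lowest located minimum, in free energy (low modes after Grimme, 1 M) at ωB97M-V/def2-TZVP//B3LYP-D3(BJ)/def2-SVP in the gas phase.

Now I hold the geometries still and change the level. Level after level on the same structures (the saddle point and the minima on both sides, from B3LYP-D3(BJ)/def2-SVP), the barrier in electronic energy above the reactant at its lowest located minimum in the gas phase reads 12.0 kcal/mol at B3LYP-D3(BJ)/def2-SVP, 12.1 kcal/mol at B3LYP/6-31G(d), 11.9 kcal/mol at M06-2X/6-311+G(d,p), 11.6 kcal/mol at ωB97X-D/def2-SVP and 9.4 kcal/mol at ωB97M-V/def2-TZVP.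

I compare each level in turn with the one that made the geometries. Set against B3LYP-D3(BJ)/def2-SVP, B3LYP/6-31G(d)//B3LYP-D3(BJ)/def2-SVP moves the barrier, counted from the reactant at its lowest located minimum, by 0.1 kcal/mol: the two values count as about the same; both barriers are in electronic energy in the gas phase. Next, set against B3LYP-D3(BJ)/def2-SVP, M06-2X/6-311+G(d,p)//B3LYP-D3(BJ)/def2-SVP moves the barrier, counted from the reactant at its lowest located minimum, by 0.1 kcal/mol: the two values count as about the same; both barriers are in electronic energy in the gas phase. Then, set against B3LYP-D3(BJ)/def2-SVP, ωB97X-D/def2-SVP//B3LYP-D3(BJ)/def2-SVP moves the barrier, counted from the reactant at its lowest located minimum, by 0.4 kcal/mol: the two values count as about the same; both barriers are in electronic energy in the gas phase.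

Where does the step lead? It ends at `CC1=CCC(c2ccncc2)=N1`, a molecule with a new five-membered ring.

The step has a -54.3 kcal/mol reaction energy between the minima at the two ends of the path, in electronic energy at ωB97M-V/def2-TZVP//B3LYP-D3(BJ)/def2-SVP in the gas phase.

It also has a -45.8 kcal/mol reaction energy between the minima at the two ends of the path, in electronic energy at B3LYP-D3(BJ)/def2-SVP in the gas phase.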